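What could the forecaster see, and what was hidden? It had the drawn reaction `NC(=O)[N:6]1C[CH2:9]1>>NC(=O)[NH+:6]1C[CH-:9]1`, the two bonds that change, and the level and medium of the question. It had no number of the calculation. Everything else had to be reasoned from the page.

What do the structures themselves say? The reactant `NC(=O)[N:6]1C[CH2:9]1` is a three-membered ring of one nitrogen and two carbons, and the ring nitrogen N6 carries the carbonyl carbon of a urea group. H9 sits on the ring carbon C9, which is bonded directly to N6. In the product `NC(=O)[NH+:6]1[CH-:9]C1` the hydrogen stands on N6, which now bears a formal positive charge, while C9 bears a formal negative charge. C9-H9 breaks. N6-H9 forms. No second molecule takes part, so the reacting atoms C9, H9 and N6 make up a ring of three atoms at the transition state.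

How did the forecaster get from there to a barrier? The forecaster reasoned that a hydrogen shifting between two neighbouring atoms would have no good orbital to bridge into. It reasoned that a neutral molecule turning into a species with separated charges should pay for that separation. The forecaster argued that the carbonyl group would already draw on the lone pair of the nitrogen, so that a proton there should be unwelcome. The forecaster thought that the negative carbon would have no group to steady it, and that the gas phase would offer no help to the charges. From all this it expected a costly step.

Where on the path should the saddle point lie? The forecaster held that the product would sit high above the reactant, and it concluded that the transition state should look like the product. It expected the breaking bond to be stretched and the forming bond to be close to complete. The forecaster assumed that the narrow ring angle would keep both partial bonds long.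

Now the geometry has to be known. The calculation gives a C9-H9 distance of 1.10 Å at the reactant end of the path and an N6-H9 distance of 1.02 Å at the product end of the path, the two ordinary bonds between which the hydrogen travels. The saddle point found between them shows 1.16 Å for N6-H9 and 1.43 Å for C9-H9 at the transition state. Is it a true saddle point? The calculation gives a single imaginary frequency of 1123i cm-1, and in that mode C9-H9 makes up 65% of the stretching of the two forming and breaking bonds in the imaginary mode.

How far have the bonds changed there? A convention is needed for that question: bond orders are Wiberg bond orders in the IAO basis and charges are IAO charges, at B3LYP-D3(BJ)/def2-SVP. The calculation gives a bond order of 0.55 for N6-H9 at the transition state and a bond order of 0.34 for C9-H9. On that scale on average the two forming and breaking bonds stand at 63% of their change in bond order, and along the path the bonds change in one stage.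

Does charge build up on the way? The calculation has C9 with a charge of -0.16 e at the reactant end of the path and C9 with a charge of -0.33 e at the transition state. For the nitrogen it has N6 with a charge of -0.29 e at the reactant end of the path and N6 with a charge of -0.30 e at the transition state.

What does the step cost? The convention for the energies comes in here: the level is ωB97M-V/def2-TZVP//B3LYP-D3(BJ)/def2-SVP in the gas phase and the energies are given in electronic energy, unless something else is named; a barrier is counted from the minimum at the reactant end of the path. The calculation gives a reaction energy of 57.1 kcal/mol in electronic energy between the minima at the two ends of the path at ωB97M-V/def2-TZVP//B3LYP-D3(BJ)/def2-SVP in the gas phase. Does the height of the saddle point depend on the functional? According to the calculation, the same saddle point gives a barrier in electronic energy above the minimum at the reactant end of the path in the gas phase of 70.0 kcal/mol at B3LYP-D3(BJ)/def2-SVP, 72.0 kcal/mol at M06-2X/def2-TZVP and 69.7 kcal/mol at ωB97M-V/def2-TZVP.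

That leaves the guesses, one at a time. On the forming bond, the blind forecast of 1.20 Å for N6-H9 at the transition state came out 0.04 Å too long, which counts as a hit. On the breaking bond, the forecast of 1.45 Å for C9-H9 came out 0.02 Å too long, which counts as a hit. On the place of the saddle point along the path, the blind forecast that the transition state would be late holds: the transition state is late. On the energy, the blind forecast of 75.0 kcal/mol for the barrier in electronic energy above the minimum at the reactant end of the path at ωB97M-V/def2-TZVP//B3LYP-D3(BJ)/def2-SVP in the gas phase came out 5.3 kcal/mol too high.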